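You asked which bonds change in this step, and the drawing answers it: `CC(C)(C)c1cc([C:6](CCCC#N)=[O:1])cc2c1OCC2(C)C.[IrH+:3]<-1<-2<-3<-45(<-[NH:7](C)CC[O:4]5)<-[c]5([c]4(C)[c-]3([c]2(C)[c]51C)C)C>>CC(C)(C)c1cc([C@@H:6](CCCC#N)[OH:1])cc2c1OCC2(C)C.[Ir+:3]1<-2<-3<-4<-5([O:4]CC[N:7]1C)<-[c-]1(C)[c]2([c]3(C)[c]5([c]14C)C)C`. In the drawing C6-H3 and O1-H7 form, and Ir3-H3 and N7-H7 break. What happens here is the reduction of a carbonyl group by an iridium hydride and the amine bound beside it. Now read the metal. At the start Ir3 bears pentamethylcyclopentadienyl and an amino alkoxide. OrbMol v2 (a neural network potential) yielded the structures and energies. In that ligand N7 holds a methyl group and H7, and a two-carbon chain ties it to O4, closing a five-membered ring with Ir3. H3 sits on Ir3 as well. Hold on to H3 and H7, the atoms to watch. The other partner is a ketone: C6 holds O1, a chain ending in a nitrile, and an aromatic ring, which carries a tertiary butyl group and shares an edge with a five-membered ring containing an oxygen atom. The drawing leaves some matters open. Does the metal fragment carry a net charge? The charges drawn on the metal and on its ring cancel, and the complex is neutral. Do the partners stay apart or sit together? The two drawn molecules form a single complex at the start and at the end. Which way round do they meet? The aromatic ring on C6 faces the ring ligand of Ir3, and the opposite arrangement was not computed. Now follow the atoms through the three points, hydrogens first. Before the step Ir3-H3 is 1.61 Å, at the transition state 1.95 Å, and before the step N7-H7 is 1.02 Å, at the transition state 1.14 Å. At the transition state C6-H3 is 1.22 Å, after the step 1.10 Å, and O1-H7 is 0.98 Å after the step. At the saddle point the hydride lies nearer to carbon than to the metal but still bridges both, and the proton is on the move. The angle Ir3-H3-C6 measures 155° at the saddle point. What is O1-H7 at that point? The saddle-point length of O1-H7 is left out, as the method fixes it less well. The frame around them moves along. O1-C6 moves from 1.22 Å through 1.33 Å in the transition state to 1.41 Å. At the transition state Ir3-N7 stands at 2.10 Å; it is 2.16 Å before the step and 1.97 Å after the step. Before the step Ir3-O4 is 2.06 Å, at the transition state 2.00 Å, after the step 1.96 Å. Last come the energies. OrbMol v2 imitates ωB97M-V/def2-TZVPD, and a small network taught at this level on similar steps corrected the electronic energies. Electronic energies hold no zero-point energy, while a hydrogen moves in this step. Numbers mean gas-phase electronic energy, measured from the starting minimum. The step passes over a barrier that comes to 18.2 kcal/mol. One arrangement and conformer of the partners was followed, and a lower one is not ruled out. End minus start is 0.4 kcal/mol, too little to call one the lower.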